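Which of the several numbers quoted for this step's saddle point is the barrier?

Start with the structures, as drawn: `N#C[c:4]1[cH:1][cH:5]o[cH:6]1.O=C1C=CC(=O)[CH:9]=[C:3]1Br>>N#C[C:4]1=[CH:1][C@@H:5]2O[C@H:6]1[C@:3]1(Br)C(=O)C=CC(=O)[C@H:9]21`. In the five-membered ring, C5 and C6 both sit next to the ring oxygen, and the cyano group stands on C4, next to C6. In the six-membered ring, C3 carries the bromine, C9 carries a hydrogen, and each of the two sits next to a carbonyl group. C5-C9 and C6-C3 are the two new bonds. C1-C4 rises to a double bond, while C5-C1, C4-C6 and C9-C3 each drop to a single bond. The step drawn here, read from left to right, is a Diels-Alder reaction. The transition state is endo, with the reacting atoms in a ring of six.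

How high does that saddle point stand? What becomes of the number when the kind of energy changes, and from which zero is it counted?

We fix one convention to begin with: the setting, unless another is named: electronic energy, ωB97M-V/def2-TZVP//B3LYP-D3(BJ)/def2-SVP, the gas phase, with a barrier measured from the separated molecules. There the calculation finds a barrier that comes to 18.5 kcal/mol above the separated molecules, in electronic energy at ωB97M-V/def2-TZVP//B3LYP-D3(BJ)/def2-SVP in the gas phase. Now walk through the kinds of energy in turn. With zero-point energy the step has a barrier that comes to 19.3 kcal/mol above the separated molecules, in electronic energy with zero-point energy at ωB97M-V/def2-TZVP//B3LYP-D3(BJ)/def2-SVP in the gas phase. Enthalpy comes next, with a barrier that comes to 18.9 kcal/mol above the separated molecules, in enthalpy at ωB97M-V/def2-TZVP//B3LYP-D3(BJ)/def2-SVP in the gas phase. For free energy, the computed value is a barrier that comes to 33.0 kcal/mol above the separated molecules, in free energy (harmonic, 1 atm) at ωB97M-V/def2-TZVP//B3LYP-D3(BJ)/def2-SVP in the gas phase. Treating the low modes after Grimme brings a barrier that comes to 33.7 kcal/mol above the separated molecules, in free energy (low modes after Grimme, 1 atm) at ωB97M-V/def2-TZVP//B3LYP-D3(BJ)/def2-SVP in the gas phase.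

One term needs a word here. For dissolved molecules, the standard state of a free energy is the fixed reference concentration at which each molecule's free energy is stated. Changing to that reference, the harmonic treatment gives a barrier that comes to 31.2 kcal/mol above the separated molecules, in free energy (harmonic, 1 M) at ωB97M-V/def2-TZVP//B3LYP-D3(BJ)/def2-SVP in the gas phase. The low-mode treatment on the same reference gives a barrier that comes to 31.8 kcal/mol above the separated molecules, in free energy (low modes after Grimme, 1 M) at ωB97M-V/def2-TZVP//B3LYP-D3(BJ)/def2-SVP in the gas phase.

Now, where does the count begin? Up to this point it began at the separated molecules. The two partners also form a complex, and that minimum is a second zero. Counted from there, the step has a barrier that comes to 26.2 kcal/mol above the complex of the two partners, in electronic energy at ωB97M-V/def2-TZVP//B3LYP-D3(BJ)/def2-SVP in the gas phase. The free energy from that zero is a barrier that comes to 28.8 kcal/mol above the complex of the two partners, in free energy (harmonic, 1 M) at ωB97M-V/def2-TZVP//B3LYP-D3(BJ)/def2-SVP in the gas phase. At the smaller basis, counted from the complex of the two partners the barrier in electronic energy at B3LYP-D3(BJ)/def2-SVP in the gas phase is 9.8 kcal/mol higher than counted from the separated molecules. One caution: in a basis of this size each partner borrows the other's basis functions once the two are close, which lowers the complex and the transition state by a few kcal/mol against the separated molecules (basis-set superposition).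

Where does the step lead?

The step has a 5.0 kcal/mol reaction energy between the minima at the two ends of the path, in electronic energy at B3LYP-D3(BJ)/def2-SVP in the gas phase. The step shows a -1.9 kcal/mol reaction energy between the minima at the two ends of the path, in electronic energy at ωB97M-V/def2-TZVP//B3LYP-D3(BJ)/def2-SVP in the gas phase.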